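The path begins at its reactant end, before any bond has started to change, with two separate molecules, and the whole reaction as drawn is `C1CC1[N+:2](=[CH2:7])[O-:4].C[N:9]=[CH2:8]>>C[N:9]1[CH2:7][N:2](C2CC2)[O:4][CH2:8]1`. One of them, `C1CC1[N+:2](=[CH2:7])[O-:4]`, has a double bond between C7 and N2, and N2 is also joined to O4 by a single bond. As drawn, N2 bears a formal positive charge and O4 a formal negative charge, so the three atoms C7, N2 and O4 make up the reacting unit of this molecule. The other, `C[N:9]=[CH2:8]`, has a double bond between N9 and C8 and bears formal charges on none of its atoms.

The step drawn here, read from left to right, is a 1,3-dipolar cycloaddition of a nitrone to an imine.

The groups at the reacting atoms can be read directly from the structures. C7 is a methylene end that bears two hydrogens, and C8 is a methylene end of the same kind. N2 bears a cyclopropyl group, a three-membered carbon ring attached through one of its carbons, so this ring stands next to both C7 and O4. N9 bears a methyl group and stands next to C8. O4 carries nothing beyond its bond to N2.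

Two bonds form in this step. C7-N9 forms between the methylene carbon of the nitrone and the nitrogen of the imine. O4-C8 forms between the oxygen of the nitrone and the methylene carbon of the imine. In the same step, C7-N2 drops to a single bond, and N9-C8 drops to a single bond. The product is `C[N:9]1[CH2:7][N:2](C2CC2)[O:4][CH2:8]1`, in which every ring bond is drawn single and the formal charges are absent. Its ring has five atoms and runs from N9 to C7, on to N2 and O4, then to C8 and back to N9. C7 now lies between the two nitrogens, and C8 lies between N9 and O4. The cyclopropyl group remains on N2, and the methyl group remains on N9.

At the saddle point the reacting atoms form a ring of five atoms, and the shape of that transition state is endo. How far along the path between these two ends does the saddle point lie?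

At B3LYP-D3(BJ)/def2-SVP in the gas phase: electronic energies, counted from the complex of the two partners; a bond's progress is the share made of its change in Wiberg bond order between the path's two ends. 12.8 kcal/mol is the barrier, -13.2 kcal/mol the reaction energy. The saddle point in numbers: C7-N9 1.91 Å (bond order 0.46) and O4-C8 2.21 Å (bond order 0.31). At the saddle point the two forming bonds have come 39% of their way on the mean; its class, 39 steps computed alike, has a median of 44%, with eight of ten from 39% to 47%: this step lies at the lower edge of that span, within a point of its end. Halved at the median of their reaction energies, -12.6 kcal/mol, these steps show a median of 43% at the saddle points of the more downhill half and of 46% in the other half: in this class the bonds have come less far at the saddle points of the more downhill steps; this step is of the more downhill half. Three classes, computed alike and ordered by their median reaction energies, each with that median and, behind it, the median of how far the bonds have come at its saddle points: 88 steps of the kind an allylboration of an aldehyde: -35.9 kcal/mol, 38%; this step's own class, 39 steps: -12.6 kcal/mol, 44%; 34 steps of the kind a sulfoxide syn elimination: +1.1 kcal/mol, 50%. Within 5 points of the median of this step's class: there lie eight of ten or more of its steps, and so much a next step of the class has to allow for; less far the more downhill that next step is. At the more reliable ωB97M-V/def2-TZVP the median reaction energy for the sulfoxide syn elimination would be about +10 kcal/mol in place of +1.1 kcal/mol.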